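`C[C:1](=[O:2])/[CH:6]=[C:5](/C1CCCC1)[CH3:8]`

Two bonds have to be dealt with at the outset: H8-O2 has to form and H8-C8 has to break, in the step `C[C:1](=[O:2])/[CH:6]=[C:5](/C1CCCC1)[CH3:8]>>C/[C:1]([OH:2])=[CH:6]/[C:5](C1CCCC1)=[CH2:8]`. As drawn, from left to right, this step is a [1,5] sigmatropic shift of hydrogen from a methyl group, cis to the carbonyl group, to the oxygen of an enone or enal, giving a dienol.

Read atom by atom, the reactant has C8 as the methyl carbon on C5, and H8 is one of the three hydrogens on C8. C5 also carries the cyclopentyl group and is joined by its double bond to C6. C6 is joined to the carbonyl carbon C1, which holds O2 and a second methyl group. H8 has to pass from C8 to O2, and the drawing asks for changes in the carbon chain as well. C8-C5 rises to a double bond, C6-C1 rises to a double bond, C5-C6 drops to a single bond, and C1-O2 drops to a single bond. On the product side, C1 carries O2 with the former H8 on it, and C5 bears C8 as a methylene end beside the cyclopentyl group. The carbon framework is the same on both sides: no carbon-carbon bond is made or lost as drawn. What the drawing leaves open is how high the path climbs and where on it the transition state lies.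

For the numbers, what follows is electronic energy at B3LYP-D3(BJ)/def2-SVP in the gas phase, with each barrier counted from the minimum at the reactant end of the path, wherever nothing else is named. Throughout, bond orders are Wiberg bond orders in the IAO basis.

Take H8-O2 and H8-C8 along the path in the calculation: 6% into the stretch of the path in which the bonds change, the electronic energy at B3LYP-D3(BJ)/def2-SVP in the gas phase stands at 10.2 kcal/mol above the minimum at the reactant end of the path; H8-O2 is 1.81 Å long (bond order 0.05), H8-C8 is 1.10 Å long (0.87).

Where does the transition state lie? The transition state comes at 44% of the stretch of the path in which the bonds change.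

How far have H8-O2 and H8-C8 changed in bond order at that saddle point? At the transition state the two forming and breaking bonds stand, on average, at 54% of their change in bond order; under 40% counts as early and over 60% as late, so it is central; the per cent of the stretch measures something else, the place on the way.

How high is the climb to the saddle point? The path has a barrier that comes to 27.7 kcal/mol above the minimum at the reactant end of the path, in electronic energy at B3LYP-D3(BJ)/def2-SVP in the gas phase. Beside it stands a barrier that comes to 30.7 kcal/mol above the minimum at the reactant end of the path, in electronic energy at ωB97M-V/def2-TZVP//B3LYP-D3(BJ)/def2-SVP in the gas phase.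

The path has a single stage.

Return to H8-O2 and H8-C8 once more: 94% into the stretch of the path in which the bonds change, the electronic energy at B3LYP-D3(BJ)/def2-SVP in the gas phase stands at 16.6 kcal/mol above the minimum at the reactant end of the path; H8-O2 is 0.98 Å long (bond order 0.76), H8-C8 is 1.88 Å long (0.08).

The path goes on beyond the point at 94% of that stretch: the energy there is still 5.1 kcal/mol above the minimum at the product end of the path. The step comes with an 11.5 kcal/mol reaction energy between the minima at the two ends of the path, in electronic energy at B3LYP-D3(BJ)/def2-SVP in the gas phase.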